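I start with the drawing. The azide is `COC(=O)[N:6]=[N+:3]=[N-:5]`. N6 carries the methoxycarbonyl group. N3 stands in the middle of the chain and bears the formal plus charge. N5 is the terminal nitrogen, with the formal minus charge and no substituent. The alkyne is `COC(=O)OC[C:4]#[CH:1]`. C1 is the terminal carbon and holds a hydrogen. C4 is the inner carbon and carries a methylene group. That methylene leads through an oxygen to a carbonate group that ends in a methyl group. The step as drawn is `COC(=O)[N:6]=[N+:3]=[N-:5].COC(=O)OC[C:4]#[CH:1]>>COC(=O)OC[c:4]1[n:5][n:3][n:6](C(=O)OC)[cH:1]1`.

As drawn, from left to right, this step is a 1,3-dipolar cycloaddition of an azide to an alkyne.

Now the bonds. N6-C1 forms. N5-C4 forms. The azide chain runs N6, N3, N5, and the alkyne runs C1, C4, so the two ends of one meet the two ends of the other. The product is `COC(=O)OC[c:4]1[cH:1][n:6](C(=O)OC)[n:3][n:5]1`. It holds a five-membered ring. I walk round that ring by labels: C4, N5, N3, N6, C1, and back to C4. Each group stays where it was: the methoxycarbonyl group on N6, the hydrogen on C1, the methylene on C4. That much is settled from the structures. The energies are open, and for them I need the calculation.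

Two conventions go down now. Unless the sentence names something else, read every energy as electronic energy at B3LYP-D3(BJ)/def2-SVP in the gas phase and every barrier as measured from the complex of the two partners. For the rest of the walk, by bond order is meant the Wiberg bond order in the IAO basis, by charge the IAO charge.

I look at N6 and C1, and at N5 and C4. The point at 3% of the stretch of the path in which the bonds change has an electronic energy at B3LYP-D3(BJ)/def2-SVP in the gas phase of 16.7 kcal/mol above the complex of the two partners, with 2.43 Å for N6-C1 (bond order 0.08), 2.60 Å for N5-C4 (0.06).

Where does the transition state lie? The transition state comes at 34% of the stretch of the path in which the bonds change. How high does it stand? The calculation gives a barrier that comes to 22.0 kcal/mol in electronic energy above the complex of the two partners at B3LYP-D3(BJ)/def2-SVP in the gas phase. Next to it stands a barrier that comes to 26.8 kcal/mol in electronic energy above the complex of the two partners at ωB97M-V/def2-TZVP//B3LYP-D3(BJ)/def2-SVP in the gas phase. How far have the two forming bonds come there? At the transition state the two forming bonds stand, on average, at 23% of their change in bond order; under 40% counts as early and over 60% as late, so it is early; the per cent of the stretch measures something else, the place on the way. The path runs in one stage.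

Now I check N6 and C1 again, and N5 and C4. The point at 52% of the stretch of the path in which the bonds change has an electronic energy at B3LYP-D3(BJ)/def2-SVP in the gas phase of 17.7 kcal/mol above the complex of the two partners, with 2.01 Å for N6-C1 (bond order 0.50), 1.95 Å for N5-C4 (0.55).

At 52% of that stretch the path is not yet at its end: the energy there lies 76.9 kcal/mol above the minimum at the product end of the path. For the whole step the calculation has a reaction energy that comes to -59.2 kcal/mol in electronic energy between the minima at the two ends of the path at B3LYP-D3(BJ)/def2-SVP in the gas phase.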